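`C[C:2](=[CH2:6])[CH2:9][S@:5](C)=[N:4]C(=O)C(F)F`

Student: My notes quote several barriers for one saddle point of this rearrangement; which number is the barrier?

Tutor: Begin with the drawing, and then we can take the numbers one at a time. S5 carries a methyl group, a double bond to N4 and the methylene carbon C9. N4 bears the difluoroacetyl group. C9 is joined to C2, which holds a methyl group of its own and a double bond to the methylene end C6. The reaction as drawn is `C[C:2](=[CH2:6])[CH2:9][S@:5](C)=[N:4]C(=O)C(F)F>>C[C:2]([CH2:6][N:4](C(=O)C(F)F)[S:5]C)=[CH2:9]`. As drawn, from left to right, this step is a [2,3] rearrangement of an allyl sulfilimine to an N-allyl sulfenamide. C6-N4 forms and C9-S5 breaks. C6-C2 and S5-N4 drop to single bonds, and C2-C9 rises to a double bond.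

Now your question divides into three. How high does the saddle point stand? Does that height change with the kind of energy we quote? From which point do we count it? We also want to know where the step ends.

Here the level is ωB97M-V/def2-TZVP//B3LYP-D3(BJ)/def2-SVP in the gas phase, energies are told in electronic energy and a barrier is measured from the reactant at its lowest located minimum, save where something else is named. The calculation finds a 25.0 kcal/mol barrier above the reactant at its lowest located minimum, in electronic energy at ωB97M-V/def2-TZVP//B3LYP-D3(BJ)/def2-SVP in the gas phase. That is our bare starting value, so let us walk through the kinds of energy in turn. With zero-point energy included, the saddle point carries a 24.2 kcal/mol barrier above the reactant at its lowest located minimum, in electronic energy with zero-point energy at ωB97M-V/def2-TZVP//B3LYP-D3(BJ)/def2-SVP in the gas phase. The enthalpy of activation is the difference in enthalpy between the saddle point and the reactant, where each enthalpy holds the electronic energy, the zero-point energy, the thermal energy and the pressure-volume term. For this step the computed value is a 23.9 kcal/mol barrier above the reactant at its lowest located minimum, in enthalpy at ωB97M-V/def2-TZVP//B3LYP-D3(BJ)/def2-SVP in the gas phase. Free energy comes next, and the harmonic treatment assigns the saddle point a 26.1 kcal/mol barrier above the reactant at its lowest located minimum, in free energy (harmonic, 1 atm) at ωB97M-V/def2-TZVP//B3LYP-D3(BJ)/def2-SVP in the gas phase. A different treatment of the low modes gives a 25.2 kcal/mol barrier above the reactant at its lowest located minimum, in free energy (low modes after Grimme, 1 atm) at ωB97M-V/def2-TZVP//B3LYP-D3(BJ)/def2-SVP in the gas phase.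

The last choice of this kind is the standard state. The harmonic treatment there gives a 26.1 kcal/mol barrier above the reactant at its lowest located minimum, in free energy (harmonic, 1 M) at ωB97M-V/def2-TZVP//B3LYP-D3(BJ)/def2-SVP in the gas phase. The low-mode treatment there gives a 25.2 kcal/mol barrier above the reactant at its lowest located minimum, in free energy (low modes after Grimme, 1 M) at ωB97M-V/def2-TZVP//B3LYP-D3(BJ)/def2-SVP in the gas phase.

Now for the starting point of the count. So far each value has used the zero named at the outset. The minimum at the reactant end of the path is a starting point of its own. Counted from there, the calculation places the saddle point at a 19.9 kcal/mol barrier above the minimum at the reactant end of the path, in electronic energy at ωB97M-V/def2-TZVP//B3LYP-D3(BJ)/def2-SVP in the gas phase.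

Finally, where does the step lead? The path has a reaction energy that comes to -21.4 kcal/mol between the minima at the two ends of the path, in electronic energy at ωB97M-V/def2-TZVP//B3LYP-D3(BJ)/def2-SVP in the gas phase. It also has a reaction energy that comes to -28.2 kcal/mol between the minima at the two ends of the path, in electronic energy at B3LYP-D3(BJ)/def2-SVP in the gas phase.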